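Question: for the addition of `N#CCN=[N+]=[N-]` to `C=CCC=C`, which numbers can all be quoted as the barrier of one saddle point?

Read the structures as drawn. In the azide `N#CC[N:6]=[N+:7]=[N-:9]`, N6 carries a cyanomethyl group, N7 is the central nitrogen with the formal positive charge, and N9 is the bare end with the formal negative charge. In the diene `C=CC[CH:3]=[CH2:1]`, C1 is an unsubstituted methylene end and C3 carries an allyl group, whose own double bond is separated from C3 by a methylene. Two bonds form: N6-C1 closes and N9-C3 closes, which gives the ring of five atoms in `C=CC[C@@H:3]1[N:9]=[N:7][N:6](CC#N)[CH2:1]1`. C1-C3 and N6-N7 each drop to a single bond.

The forecaster reasoned that neither partner is activated, and it thought the cyanomethyl group would shift the azide's orbital energies only slightly. The forecaster judged the second vinyl group to be a spectator. It expected a cost for bending the azide and pyramidalising the alkene carbons, and it expected scant charge transfer to offset that cost. For the reaction energy the forecaster argued that two pi bonds would be traded for two sigma bonds to nitrogen, and it expected the release to be tempered by the azide giving up its delocalisation.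

A convention comes before any energy: what follows is electronic energy at ωB97M-V/def2-TZVP on geometries from B3LYP-D3(BJ)/def2-SVP in the gas phase wherever nothing else is named, with each barrier counted from the separated molecules. On that footing the calculation gives a barrier of 17.7 kcal/mol in electronic energy above the separated molecules at ωB97M-V/def2-TZVP//B3LYP-D3(BJ)/def2-SVP in the gas phase. The blind forecast of 22.0 kcal/mol for the barrier in electronic energy above the separated molecules at ωB97M-V/def2-TZVP//B3LYP-D3(BJ)/def2-SVP in the gas phase was 4.3 kcal/mol too high. The two sides of the equation are linked by a -35.1 kcal/mol reaction energy in electronic energy between the separate, relaxed molecules of the two sides at ωB97M-V/def2-TZVP//B3LYP-D3(BJ)/def2-SVP in the gas phase. As to this second quantity, the blind forecast of -28.0 kcal/mol for the reaction energy in electronic energy between the separate, relaxed molecules of the two sides at ωB97M-V/def2-TZVP//B3LYP-D3(BJ)/def2-SVP in the gas phase was 7.1 kcal/mol too high.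

Now the kind of energy. For the vibrational ground state, going from electronic energy to electronic energy with zero-point energy at B3LYP-D3(BJ)/def2-SVP in the gas phase raises the barrier, counted from the separated molecules, by 1.3 kcal/mol. For the thermal step, going from electronic energy to enthalpy at B3LYP-D3(BJ)/def2-SVP in the gas phase moves the barrier, counted from the separated molecules, by 0.6 kcal/mol, which counts as about the same. The next kind yields a barrier of 31.1 kcal/mol in free energy (harmonic, 1 atm) above the separated molecules at ωB97M-V/def2-TZVP//B3LYP-D3(BJ)/def2-SVP in the gas phase. In the treatment of low modes after Grimme, each vibration's entropy lies between that of a harmonic oscillator and that of a free rotor, closer to the rotor the softer the vibration, while zero-point energy and enthalpy stay harmonic. With it the saddle point shows a barrier of 31.9 kcal/mol in free energy (low modes after Grimme, 1 atm) above the separated molecules at ωB97M-V/def2-TZVP//B3LYP-D3(BJ)/def2-SVP in the gas phase. Changing the standard state of the harmonic value leaves a barrier of 29.2 kcal/mol in free energy (harmonic, 1 M) above the separated molecules at ωB97M-V/def2-TZVP//B3LYP-D3(BJ)/def2-SVP in the gas phase.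

Finally the starting point of the count. The two partners form a complex, and from it the computed climb is a barrier of 21.5 kcal/mol in electronic energy above the complex of the two partners at ωB97M-V/def2-TZVP//B3LYP-D3(BJ)/def2-SVP in the gas phase.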